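Which bonds have to be made and broken in `CC[C:7](C)=[C:6]=O.C[C:4]1=[CH:2]C1>>CC[C@:7]1(C)[C:6](=O)[C@H:2]2C[C@@:4]12C`?

As drawn, from left to right, this step is a [2+2] cycloaddition of a ketene with an alkene to a cyclobutanone.

Two bonds form, C7-C4 and C6-C2, and each joins an atom of one molecule to an atom of the other. No bond breaks outright. C7-C6 drops to a single bond, and C2-C4 drops to a single bond. Nothing leaves: the product holds every atom of the two reactants.

What are the two molecules? `CC[C:7](C)=[C:6]=O` is the ketene. Its C6 has a double bond to oxygen and a double bond to C7, and carries no other group. C7 carries an ethyl group and a methyl group.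

`C[C:4]1=[CH:2]C1` is the alkene, a methylcyclopropene. Its double bond C2-C4 lies in a three-membered ring, closed by an unlabelled methylene carbon. C4 carries a methyl group, and C2 carries one hydrogen.

Which end of the ketene meets which end of the alkene? C7, with its ethyl and methyl groups, bonds to C4, with its methyl group. The carbonyl carbon C6 bonds to C2, the ring carbon that bears hydrogen.

What is new in the product? `CC[C@:7]1(C)[C:6](=O)[C@H:2]2C[C@@:4]12C` has a four-membered ring of C7, C6, C2 and C4, fused to the three-membered ring along the shared edge between C2 and C4. C6 is now a ketone carbon between C7 and C2. C7 and C4 are quaternary carbons, and C2 keeps its hydrogen. The drawing gives a defined configuration at C7, C2 and C4.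

The geometries come from B3LYP-D3(BJ)/def2-SVP; the barriers, electronic energies in the gas phase, count from the separated molecules. 24.5 kcal/mol at M06-2X/def2-TZVP, 24.1 kcal/mol at ωB97M-V/def2-TZVP: this step's barrier moves by -0.4 kcal/mol between the two. The class's own record, 87 steps computed alike: a median move of +0.1 kcal/mol, eight of ten from -0.5 kcal/mol to +0.5 kcal/mol: this step lies inside that span. Between M06-2X/def2-TZVP and ωB97M-V/def2-TZVP the class's median move is small, +0.1 kcal/mol: on a next step of this class computed alike it is the allowance that counts: 0.6 kcal/mol around the barrier at M06-2X/def2-TZVP with the median added, as in eight of ten or more of these steps. For this step too the sum came within the allowance: 24.6 kcal/mol, 0.5 kcal/mol from its barrier at ωB97M-V/def2-TZVP; taken as it is, the barrier at M06-2X/def2-TZVP misses that at ωB97M-V/def2-TZVP by 0.4 kcal/mol; this step is one of the 87 steps counted.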